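A forecaster working blind could see the drawn structures, the list of bonds that change, the level of theory and the medium, and it could see no computed number. The reaction as drawn is `CCC/[C:5](C)=[S+:4]/[O-:7].C[C:3]#[C:6]c1ncco1>>CCC[C@:5]1(C)[S:4][O:7][C:6](c2ncco2)=[C:3]1C`. As drawn, from left to right, this step is a 1,3-dipolar cycloaddition of a sulfine (a thiocarbonyl oxide) to an alkyne. Partner A is `CCC/[C:5](C)=[S+:4]/[O-:7]`, which bears S4, C5 and O7, and partner B is `C[C:3]#[C:6]c1ncco1`, which bears C3 and C6.

In partner A, C5 carries a propyl and a methyl group and is doubly bonded to S4. S4 bears the formal plus charge and is joined to O7, which bears the formal minus charge. In partner B, C3 carries a methyl group, C6 carries an oxazole ring, and the two carbons share a triple bond. Two bonds form, C5-C3 and O7-C6, and they close a ring of five atoms: C5, S4, O7, C6 and C3. C5-S4 drops to a single bond, and the triple bond C3-C6 ends as the ring double bond. In the product C5 bears the propyl group, the methyl group, S4 and C3, while O7 is bound to S4 and C6.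

The forecaster reasoned, probably mistakenly, that C5 would be the electron-rich end of the dipole because it bears the propyl and methyl groups; in a sulfine that end is usually taken to be the oxygen. It likewise thought O7 would be the less nucleophilic end, though O7 is probably the more nucleophilic one. The forecaster argued that the oxazole ring could take up charge or radical character at C6. The forecaster assumed that the methyl group would make C3 the carbon more readily attacked by C5. The forecaster concluded that these polarities would align. It expected the C5-C3 contact to be the tighter of the two at the transition state and the O7-C6 contact to stay long. The quaternary centre forming at C5 was expected to add some cost. The forecaster pictured the alkyne as a sluggish partner because its pi system would be less polarizable. Bending the linear unit was expected to add a further cost. The forecaster concluded that these costs would give a barrier above the complex of the two partners, and that the transition state would be central. It guessed a value for each of the two distances.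

Now the energies. Energies are given in electronic energy at PBE0-D3(BJ)/def2-TZVP//B3LYP-D3(BJ)/def2-SVP in the gas phase, unless something else is named, and a barrier is counted from the complex of the two partners. In the calculation, the path runs in one stage. The climb to its saddle point comes out as a 29.5 kcal/mol barrier in electronic energy above the complex of the two partners at PBE0-D3(BJ)/def2-TZVP//B3LYP-D3(BJ)/def2-SVP in the gas phase. The blind forecast of 23.0 kcal/mol for the barrier in electronic energy above the complex of the two partners at PBE0-D3(BJ)/def2-TZVP//B3LYP-D3(BJ)/def2-SVP in the gas phase came out 6.5 kcal/mol too low. The whole step carries a reaction energy of -41.3 kcal/mol in electronic energy between the minima at the two ends of the path at PBE0-D3(BJ)/def2-TZVP//B3LYP-D3(BJ)/def2-SVP in the gas phase.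

Which pairing of frontier orbitals lies closer in energy? Partner A offers the HOMO of partner A at -6.3 eV at B3LYP-D3(BJ)/def2-SVP and the LUMO of partner A at -1.7 eV at B3LYP-D3(BJ)/def2-SVP. Partner B offers the HOMO of partner B at -6.4 eV at B3LYP-D3(BJ)/def2-SVP and the LUMO of partner B at -1.0 eV at B3LYP-D3(BJ)/def2-SVP. The gap from the HOMO of partner B to the LUMO of partner A at B3LYP-D3(BJ)/def2-SVP, 4.7 eV, is smaller than the gap from the HOMO of partner A to the LUMO of partner B at B3LYP-D3(BJ)/def2-SVP, 5.3 eV.

How tight are the two new contacts at the saddle point? The optimised structure has C5-C3 measuring 2.17 Å at the transition state. The forecast of 2.15 Å for C5-C3 came out 0.02 Å too short, which counts as a hit. The carbon-oxygen contact shows O7-C6 measuring 2.25 Å. The forecast of 2.45 Å for O7-C6 came out 0.20 Å too long. For comparison, the closed ring has C5-C3 measuring 1.53 Å at the product end of the path and O7-C6 measuring 1.37 Å.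

What of the charges and the bonds? The charges are IAO charges and the bond orders are of Wiberg's kind, in the IAO basis, at B3LYP-D3(BJ)/def2-SVP. The ring atoms of partner A start the list with -0.19 e on C5 at the reactant end of the path, beside -0.10 e on C5 at the transition state. Next stand -0.82 e on O7 at the reactant end of the path and -0.71 e on O7 at the transition state. The two alkyne carbons have 0.00 e on C3 at the reactant end of the path and -0.04 e on C3 at the transition state, then -0.08 e on C6 at the reactant end of the path and 0.00 e on C6 at the transition state. The partners as wholes carry a net charge of 0.00 e on partner A at the transition state and a net charge of 0.00 e on partner B at the transition state.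

The bonds already present in the partners stand at a bond order of 1.26 for C5-S4 at the transition state, a bond order of 2.34 for C3-C6 and a bond order of 1.16 for S4-O7. Between the partners, the bond order of O7-C6 at the transition state, 0.24, is smaller than that of C5-C3, 0.37.

How far have the new bonds come? C5-C3 has made 38% of its change in bond order at the transition state, and O7-C6 has made 23% of its change in bond order. The two forming bonds have made 31% of their change in bond order on average, with a synchronicity of 0.76 at the transition state. Along the path O7-C6 lags behind C5-C3. The blind forecast that the transition state would be central does not hold: the transition state is early.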